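What has to be made and broken in `C[CH2:5][C:1](=O)/[CH:4]=[CH:7]/N>>C[CH2:5][C@@H:7](N)[CH:4]=[C:1]=O`? C5-C7 forms and C5-C1 breaks, so the ethyl group that starts on the carbonyl carbon C1 ends on C7, the carbon that carries the amino group. That alone leaves the drawing unfinished. What has to happen to the chain between them? C1-C4 rises to a double bond and C4-C7 drops to a single bond, and C1 keeps its oxygen. At the saddle point the reacting atoms form a ring of four atoms.

The saddle point and the minima on both sides were optimised at B3LYP-D3(BJ)/def2-SVP, in the gas phase. Every other level here is a single point on those geometries. What has to be known now? How high is the barrier at the geometry's own level, what do the other levels give for it, and how far apart do the numbers lie?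

One convention comes in here: energies are given in electronic energy at B3LYP-D3(BJ)/def2-SVP in the gas phase, unless something else is named, and a barrier is counted from the minimum at the reactant end of the path. On the optimised structures the calculation finds a barrier of 71.3 kcal/mol in electronic energy above the minimum at the reactant end of the path at B3LYP-D3(BJ)/def2-SVP in the gas phase. Removing the dispersion term from the energy leaves a barrier of 72.7 kcal/mol in electronic energy above the minimum at the reactant end of the path at B3LYP/def2-SVP//B3LYP-D3(BJ)/def2-SVP in the gas phase. The remaining level differs in both functional and basis set. Its single point comes out as a barrier of 74.3 kcal/mol in electronic energy above the minimum at the reactant end of the path at M06-2X/def2-TZVP//B3LYP-D3(BJ)/def2-SVP in the gas phase.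

What of the two ends of the path, taken apart from the saddle point? The same optimised minima yield a reaction energy of 16.7 kcal/mol in electronic energy between the minima at the two ends of the path at B3LYP-D3(BJ)/def2-SVP in the gas phase. Without the dispersion term the calculation has a reaction energy of 17.7 kcal/mol in electronic energy between the minima at the two ends of the path at B3LYP/def2-SVP//B3LYP-D3(BJ)/def2-SVP in the gas phase. The last single point gives a reaction energy of 13.5 kcal/mol in electronic energy between the minima at the two ends of the path at M06-2X/def2-TZVP//B3LYP-D3(BJ)/def2-SVP in the gas phase.

A sceptic still wants each gap in the barrier stated as a shift against the geometry's own level. What does the dispersion term contribute? At B3LYP-D3(BJ)/def2-SVP, in electronic energy, the D3(BJ) dispersion term lowers the barrier, counted from the minimum at the reactant end of the path, by 1.5 kcal/mol. And what does the change of functional and basis set amount to? Going from B3LYP-D3(BJ)/def2-SVP to M06-2X/def2-TZVP//B3LYP-D3(BJ)/def2-SVP, in electronic energy in the gas phase, raises the barrier, counted from the minimum at the reactant end of the path, by 3.1 kcal/mol.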